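What has to change between the two sides of `CCC[C:4]#[N+:3][S-:2].c1cc([C:7]#[CH:1])ccn1>>CCC[c:4]1[n:3][s:2][c:7](-c2ccncc2)[cH:1]1`, and what barrier does the calculation give for that step?

Two bonds have to be made, C4-C1 and S2-C7, and the two triple bonds, C4-N3 and C1-C7, have to give up bond order. As drawn, from left to right, this step is a 1,3-dipolar cycloaddition of a nitrile sulfide to an alkyne.

Take the two molecules on the left one at a time. The nitrile sulfide `CCC[C:4]#[N+:3][S-:2]` holds a chain of three atoms, C4, N3 and S2, with a triple bond from C4 to N3 and a single bond from N3 to S2. As drawn, N3 carries a formal positive charge and S2 a formal negative charge. C4 bears a propyl chain, an unbranched run of three carbons.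

The alkyne `c1cc([C:7]#[CH:1])ccn1` has its triple bond between C7 and C1. C1 is the terminal carbon and bears one hydrogen. C7 bears a pyridine ring, a six-membered ring with one nitrogen, joined through the ring carbon opposite that nitrogen. That ring nitrogen carries no label and stands outside the list of changing bonds.

The ends of the chain meet the ends of the alkyne crosswise: C4 meets the terminal carbon C1, and S2 meets C7, the carbon with the pyridine ring. No atom leaves, and every atom of both molecules is found in the product.

The product `CCC[c:4]1[cH:1][c:7](-c2ccncc2)[s:2][n:3]1` contains one new five-membered ring and carries no formal charge. Its ring runs C4, N3, S2, C7, C1, closed by the new bonds C4-C1 and S2-C7. C4 keeps the propyl chain, C7 the pyridine ring and C1 its hydrogen.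

Electronic energies in the gas phase, barriers from the separated molecules; both levels on geometries from B3LYP-D3(BJ)/def2-SVP. -7.7 kcal/mol: by so much this step's barrier moves from B3LYP/def2-SVP, 13.0 kcal/mol, to B3LYP-D3(BJ)/def2-SVP, 5.3 kcal/mol. The 298 steps of its class computed alike show -8.1 kcal/mol in the median for that change, eight of ten between -10.0 kcal/mol and -6.1 kcal/mol: this step lies inside that span. For a next step of this class computed alike: add the class's median to the barrier at B3LYP/def2-SVP and allow for 2.0 kcal/mol: so near the sum came to the barrier at B3LYP-D3(BJ)/def2-SVP in eight of ten or more of these steps. Held against this step: the sum, 4.9 kcal/mol, lies 0.4 kcal/mol from the barrier at B3LYP-D3(BJ)/def2-SVP, 5.3 kcal/mol: inside the allowance.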